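Two groups sit on the benzene ring of the reactant, `[C-]#[N+]c1cccc(C(C)=O)c1`, written with labels on its reacting atoms as `CC(=O)c1ccc[c:7]([N+:6]#[C-:8])c1`. On the ring carbon C7 stands the isocyano group: C7 is bonded to N6, N6 bears the formal positive charge, and C8, the terminal atom of the group, bears the formal negative charge and is bonded to N6 alone. The other substituent is an acetyl group, with a single ring carbon between its point of attachment and C7; it is bonded to neither N6 nor C8, and it appears unaltered in the product. That product, `CC(=O)c1ccc[c:7]([C:8]#[N:6])c1`, has a cyano group on C7: here C7 is bonded to C8, N6 is the terminal atom, and neither of the two carries a formal charge. The triple link between N6 and C8 is drawn in both structures. Two bonds differ between the drawings: C7-C8 forms and C7-N6 breaks. As drawn, from left to right, this step is a rearrangement of an isocyanide to a nitrile.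

The drawings leave the course of this exchange open. How high is the barrier? Where along the path does the transition state lie? In how many stages does the path run? Do the two bonds change together or one after the other? And how do the two ends of the path compare in energy?

In what follows, energies are given in electronic energy at B3LYP-D3(BJ)/def2-SVP in the gas phase, unless something else is named, and a barrier is counted from the minimum at the reactant end of the path. Further, by bond order is meant the Wiberg bond order in the IAO basis, by charge the IAO charge.

The quantities to watch along the path are the two distances from C7, one to the incoming C8 and one to the departing N6, each with its bond order. At 27% of the stretch of the path in which the bonds change the electronic energy at B3LYP-D3(BJ)/def2-SVP in the gas phase is 31.8 kcal/mol above the minimum at the reactant end of the path, with C7-C8 at 2.01 Å (bond order 0.20), C7-N6 at 1.49 Å (0.85).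

Attention now turns to the transition state and its position on the path. The transition state lies at 63% of the stretch of the path in which the bonds change. Judged by how far the bond changes have come, the transition state is late. In the calculation, the climb to this saddle point comes to a 42.1 kcal/mol barrier in electronic energy above the minimum at the reactant end of the path at B3LYP-D3(BJ)/def2-SVP in the gas phase. Beside it the calculation sets a 37.1 kcal/mol barrier in electronic energy above the minimum at the reactant end of the path at ωB97M-V/def2-TZVP//B3LYP-D3(BJ)/def2-SVP in the gas phase.

The next matter is the shape of the whole profile: how many stages does it have? The path has a single stage. Within that profile, how do the two bond changes stand to each other? C7-C8 reaches half of its change at 54% of the stretch of the path in which the bonds change, and C7-N6 reaches half of its change at 57% of that stretch.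

The same two distances from C7 deserve another look, this time at the outer limit of the stretch in which they change. At 100% of the stretch of the path in which the bonds change the electronic energy at B3LYP-D3(BJ)/def2-SVP in the gas phase is 19.7 kcal/mol above the minimum at the reactant end of the path, with C7-C8 at 1.48 Å (bond order 1.00), C7-N6 at 2.23 Å (0.05). The point at 100% of that stretch is not the path's end: its energy stands 38.9 kcal/mol above the minimum at the product end of the path. The step has a reaction energy of -19.2 kcal/mol in electronic energy between the minima at the two ends of the path at B3LYP-D3(BJ)/def2-SVP in the gas phase.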